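`COC(=O)C[CH2:1][S:4][S@:3](C(C)(C)C)=[O:6]`

Three bonds have to be made or broken here, H1-O6, H1-C1 and S4-S3, and you read them off this reaction: `COC(=O)C[CH2:1][S:4][S@:3](C(C)(C)C)=[O:6]>>COC(=O)C[CH:1]=[S:4].CC(C)(C)[S:3][OH:6]`. As drawn, from left to right, this step is a syn elimination of a thiosulfinate over five centres, giving a thiocarbonyl compound and a sulfenic acid. What is the starting molecule? It is `COC(=O)C[CH2:1][S:4][S@@:3](=[O:6])C(C)(C)C`, a methyl ester whose chain of two methylene carbons ends at the sulfur S4, and S4 is bonded to a second sulfur, S3. What sits on S3? A tert-butyl group and the oxygen O6, drawn doubly bonded, and S3 is a stereocentre as drawn. C1 is the methylene carbon bonded to S4, and it carries H1 and one further hydrogen. Now the changes. H1-C1 breaks and H1-O6 forms. S4-S3 breaks. C1-S4 rises to a double bond, and S3-O6 drops to a single bond. At the saddle point the reacting atoms C1, S4, S3, O6 and H1 form a ring of five atoms. What comes out? In `COC(=O)C[CH:1]=[S:4]`, C1 bears one hydrogen and S4 is the thiocarbonyl sulfur. In `CC(C)(C)[S:3][OH:6]`, S3 is bonded to the tert-butyl group and O6, and O6 carries the former H1. The structures are the gas-phase ones throughout, and a solvent model is laid on them in single-point calculations; as its zero a barrier has the reactant at its lowest located minimum; barriers are told in electronic energy, at B3LYP-D3(BJ)/def2-SVP. This step's barrier is 17.3 kcal/mol in the gas phase and 18.2 kcal/mol in a conductor-like polarizable continuum model of acetonitrile; that makes a shift of +0.9 kcal/mol. In the class as counted, 89 steps, eight of ten shifts lie from +0.1 kcal/mol to +1.5 kcal/mol, around a median of +0.9 kcal/mol; this step belongs to those counted and lies within that span. If a further step of this class is in question, the class's rule gives that step's barrier in the conductor-like model of acetonitrile as the one in the gas phase plus 0.9 kcal/mol, in most cases within 0.8 kcal/mol, the span's greatest distance from the median; the margin takes up the spread of the shift: how near a continuum model comes to a real solvent is another matter; at 0.8 kcal/mol the margin is over half of the median's 0.9 kcal/mol: the rule says which way the barrier shifts rather than how far. For the step at hand, 17.3 kcal/mol plus 0.9 kcal/mol gives 18.2 kcal/mol, the very value computed in the conductor-like model of acetonitrile, to the tenth; had nothing been added, 0.9 kcal/mol would lie between the two.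

How often such an estimate holds was counted on some computed cases of the class; for further cases it may hold less often.

The def2-SVP basis is too small for the bonds of oxidised sulfur. With the geometries unchanged, a better level, ωB97M-V/def2-TZVP, gives this step a gas-phase barrier of 27.6 kcal/mol.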